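`[H]/N=C(N)/[C:9](C)=[C:3](\[NH2:7])[CH2:5]C`

Which bonds have to be made and broken? Find C5-C9 and C5-C3 in the reaction as drawn: `[H]/N=C(N)/[C:9](C)=[C:3](\[NH2:7])[CH2:5]C>>[H]/N=C(\N)[C:9](C)([C-:3]=[NH2+:7])[CH2:5]C`. The class of this step gathers steps that start from one molecule, drawn from a public data set and recomputed at one level, in each of which, as here, a carbon-carbon bond forms, a carbon-carbon bond breaks, a carbon-nitrogen single bond becomes a double bond and a carbon-carbon double bond becomes a single bond. In the steps of one class the same bonds change and the same ones share an atom; the members have at most 10 non-hydrogen atoms.

What is the molecule you start from? It is an open chain built around one carbon-carbon double bond, C3-C9, and neither end of that bond carries a hydrogen. C9 bears a methyl group and an amidine group, joined through the amidine carbon, which holds an amino group and an imine nitrogen. C3 bears an amino group, with N7 as its nitrogen, and an ethyl group, whose methylene carbon is C5. Where does that ethyl group stand in the product? C5-C3 breaks and C5-C9 forms, which places it on C9. In the same step C3-C9 drops to a single bond and C3-N7 rises to a double bond. What is new in the product? C9 now bears four carbons: the methyl carbon, the amidine carbon, C5 and C3. C3 has two neighbours, C9 and N7, and carries a formal negative charge; N7 carries a formal positive charge and two hydrogens. At the saddle point C3, C5 and C9 form a three-membered ring, and N7 lies outside it.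

Measured from the minimum at the reactant end of the path, the two barriers share one level, B3LYP-D3(BJ)/def2-SVP in the gas phase, which also gave geometries and harmonic frequencies; in this class one molecule passes through the saddle point. No vibration is ever at rest; what all of them keep at absolute zero is the zero-point energy, and its change enters the barrier. For this step the calculation gives 84.6 kcal/mol in electronic energy and 82.3 kcal/mol with zero-point energy: its correction is -2.3 kcal/mol. The class is counted over 110 steps: their median correction is -2.0 kcal/mol, and four in five of them fall between -2.6 kcal/mol and -1.6 kcal/mol; the step told here lies inside that range. With only the electronic barrier of a further step in hand: take off 2.0 kcal/mol, keep 0.6 kcal/mol as margin; at least four of five counted steps lay inside. Here: 84.6 kcal/mol less 2.0 kcal/mol leaves 82.6 kcal/mol, against 82.3 kcal/mol computed: 0.3 kcal/mol apart, inside the margin.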